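`F[C:2]([CH:1]=[C:4]=[O:5])=[O:8].C[C:10]#[CH:3]>>C[c:10]1[o:8][c:2](F)[cH:1][c:4](=[O:5])[cH:3]1`

`F[C:2]([CH:1]=[C:4]=[O:5])=[O:8].CO[C:10]#[CH:3]>>CO[c:10]1[o:8][c:2](F)[cH:1][c:4](=[O:5])[cH:3]1`

The pair shown is made of two reactions of a single class: from left to right as drawn, a [4+2] cycloaddition of an alpha-oxoketene with an alkyne to a 4H-pyran-4-one each time.

The methyl member and the methoxy member differ in one group, the one on C10: a methyl group in the one, a methoxy group, bound through its oxygen atom, in the other. On the left-hand side of each reaction stand two separate molecules. One is the same in both members: the alpha-oxoketene, in which C2 carries fluorine, a double bond to O8 and a single bond to C1, while C1 is doubly bonded to C4, and C4 to O5. The other is the alkyne, with a triple bond between C10 and the terminal C3, which bears hydrogen. On the right-hand side stands one molecule with a six-membered ring that holds one oxygen atom. Its ring runs C10, O8, C2, C1, C4, C3 and back to C10. Two bonds are new, O8-C10 and C4-C3, and no bond is gone between any pair of atoms. As drawn, O8-C2 drops to a single bond, C1-C4 drops to a single bond, C2-C1 rises to a double bond, and C10-C3 is a double bond in place of a triple bond. The changed group sits on C10 on both sides. That atom carries the new bond O8-C10 and stands next to C3, the end of the new bond C4-C3.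

The same structures, those optimised at B3LYP-D3(BJ)/def2-SVP, are used at both levels; for both members the reaction energy is taken between the separate, relaxed molecules of the two sides, right-hand side less left-hand side; the four reaction energies are electronic energies, computed for the gas phase; two reaction energies within 1.0 kcal/mol of each other are too close to call; otherwise the more negative one is named as the lower. The reaction energies at B3LYP-D3(BJ)/def2-SVP are -49.6 kcal/mol (the methyl member) and -60.9 kcal/mol (the methoxy member); the two differ by 11.3 kcal/mol, with the methoxy member the lower. For the reaction energy at ωB97M-V/def2-TZVP the calculation returns -44.5 kcal/mol for the methyl member and -56.7 kcal/mol for the methoxy member, so that the methoxy member lies 12.2 kcal/mol lower. The difference, the methoxy member's reaction energy less the methyl member's, is itself a reaction energy: that of a formal exchange, the methoxy member's reaction run forwards and the methyl member's run backwards. As the level changes, the methyl member's reaction energy shifts by +5.1 kcal/mol, the methoxy member's by +4.2 kcal/mol; with its sign, the difference is -11.3 kcal/mol before and -12.2 kcal/mol after the change, 0.9 kcal/mol apart. From 229 reactions of this class 333 pairs were formed and counted: the median sizes are 6.0 kcal/mol for the shift of a reaction energy and 0.6 kcal/mol for the change of a difference; in eight pairs out of ten the change stays at 1.4 kcal/mol or less; 217 pairs can be ranked at B3LYP-D3(BJ)/def2-SVP, and at ωB97M-V/def2-TZVP the ranking is unchanged in 194, reversed in none and lost, as too close, in 23; this pair is part of that count. Looking ahead to the next pair of this class, the difference at ωB97M-V/def2-TZVP can be put equal to the one at B3LYP-D3(BJ)/def2-SVP, a rule that is off by 1.4 kcal/mol or less eight times out of ten; the ranking is kept in 194 of 217 ranked pairs; one reaction energy alone shifts by 6.0 kcal/mol in the median, at least double the 0.6 kcal/mol of a difference; the accuracy of either level is not what these counts test. Held against that rule, this pair's difference changes by 0.9 kcal/mol, within the rule's 1.4 kcal/mol; and the methoxy member keeps the lower reaction energy from B3LYP-D3(BJ)/def2-SVP to ωB97M-V/def2-TZVP.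

How often such an estimate holds was counted on some computed cases of the class; for further cases it may hold less often.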